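The thought on seeing `C[C:7](/[N:8]=[CH:3]\O)=[CH2:9]>>C[C:7]1=[N:8][CH:3](O)[CH2:9]1` is plain: a ring closes.

I read the atoms one at a time. C7 carries a methyl group and a terminal methylene carbon, C9. C7 is also bonded to N8. N8 is double-bonded to C3, and C3 bears the hydroxyl group. The chain runs C9, C7, N8, C3, and its two ends are C9 and C3. Those two ends meet. C3-C9 forms. C7-C9 drops to a single bond. C3-N8 drops to a single bond. C7-N8 rises to a double bond. The reactant has two double bonds in the chain. The product `C[C:7]1=[N:8][CH:3](O)[CH2:9]1` has one, and a ring of four atoms: C3, N8, C7 and C9. I commit to that reading.

Nothing is computed yet, so I follow the forecaster's line. The forecaster pictured an electrocyclic closure of four electrons, with C9 swinging round onto C3. The forecaster reasoned that a four-membered ring should cost energy overall. The product would then lie uphill of the reactant. It argued that building such a ring would carry an intrinsic penalty. The forecaster reasoned that nitrogen in the chain should ease the closure somewhat. It judged that the penalty would remain the main cost. An uphill closure should put the transition state toward the product side. The new bond should then be fairly well developed. The forecaster concluded with a figure for the barrier and a figure for the forming C3-C9 distance. It expected a late transition state.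

Now the calculation. I settle the geometry, then the charges, then the energies. The new bond is my way in. I note C3-C9 at 1.55 Å at the product end of the path. The optimised structure has C3-C9 at 2.16 Å at the transition state. The forecast of 2.15 Å for C3-C9 was 0.01 Å too short, which counts as a hit.

One length leaves the other bonds open, and I want all four on one scale. One convention comes here: by bond order is meant the Wiberg bond order in the IAO basis, by charge the IAO charge, at B3LYP-D3(BJ)/def2-SVP. On the two bonds at C3, the calculation has a C3-C9 bond order of 0.50 at the transition state and a C3-N8 bond order of 1.29. On the two bonds at C7, I find a C7-C9 bond order of 1.31 and a C7-N8 bond order of 1.51. C3-C9 stands at 50% of its change in bond order.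

Now the look of the saddle point. The blind forecast that the transition state would be late does not hold: the saddle point is central. How does the path run overall? Along the path the bonds change in one stage.

I check the two atoms that meet. The calculation places C9 with a charge of -0.35 e at the reactant end of the path, and then C9 with a charge of -0.42 e at the transition state. For its partner I find C3 with a charge of 0.22 e at the reactant end of the path, and then C3 with a charge of 0.25 e at the transition state.

That leaves the energies. The level is ωB97M-V/def2-TZVP//B3LYP-D3(BJ)/def2-SVP in the gas phase and the energies are given in electronic energy, unless something else is named; a barrier is counted from the minimum at the reactant end of the path. The closure comes with a reaction energy of 4.8 kcal/mol in electronic energy between the minima at the two ends of the path at ωB97M-V/def2-TZVP//B3LYP-D3(BJ)/def2-SVP in the gas phase. Last comes the climb itself. The barrier in electronic energy above the minimum at the reactant end of the path in the gas phase, always with the saddle point and the minima on both sides as optimised at B3LYP-D3(BJ)/def2-SVP, comes to 49.7 kcal/mol at B3LYP-D3(BJ)/def2-SVP, 51.0 kcal/mol at M06-2X/def2-TZVP and 49.1 kcal/mol at ωB97M-V/def2-TZVP. The blind forecast of 42.0 kcal/mol for the barrier in electronic energy above the minimum at the reactant end of the path at ωB97M-V/def2-TZVP//B3LYP-D3(BJ)/def2-SVP in the gas phase was 7.1 kcal/mol too low.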